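How high is the barrier in this step, you ask? Before the answer, let us read the drawing together.

`CCSC(=S)SC[C:1](c1cccc2c1OCCO2)=[O:3].[RuH:4]<-1<-2<-3<-4<-5<-6(<-[cH]7[c]5([cH]1[c]4([cH]3[c]72C)C)C)[N](S(=O)(=O)C)CC[NH2:6]6>>CCSC(=S)SC[C@@H:1](c1cccc2c1OCCO2)[OH:3].[Ru:4]1<-2<-3<-4<-5<-6(<-[c]7([cH]6[c]5(C)[cH]4[c]2(C)[cH]37)C)[N](S(C)(=O)=O)CC[NH:6]1`

The step is a transfer of two hydrogens, one from ruthenium and one from nitrogen, to a carbonyl group. The partner that takes them up is a ketone, whose carbon C1 holds O3 by a double bond. On one side C1 carries a benzene ring fused to a dioxane ring, and on the other a methylene group that leads to an ethyl trithiocarbonate. The source of both geometries and energies is a neural network potential named OrbMol v2. At the start Ru4 carries mesitylene and a mesylated ethylenediamine. The hydride H4 sits directly on the metal. N6 is the amine end of the diamine, also bonded to Ru4, and it holds H6, while the sulfonyl group sits on the other nitrogen. By the drawing, C1-H4 and O3-H6 form while Ru4-H4 and N6-H6 break.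

The drawing leaves several things open. Do the partners stay apart or hold together? How do the ring on C1 and the ring on Ru4 lie towards each other? How far has each hydrogen travelled at the top? Do they travel as one event, or one after the other?

Take the partners first. The two molecules lie together as a single complex at the start and at the end. In the arrangement computed, the aromatic ring on C1 faces the ring ligand of Ru4. No bond lengths are given for the start and the end, as too few were checked. Turn now to the saddle point itself. C1-H4 comes to 1.18 Å at the top, and at the top Ru4-H4 is 2.04 Å. N6-H6 stands at 1.11 Å at the top, and at the top O3-H6 measures 1.48 Å. The angle Ru4-H4-C1 is 133° at the top, and at the top the angle N6-H6-O3 comes to 159°. Ru4-N6 is 2.10 Å at the top, and O3-C1 is 1.34 Å at the top. At the transition state the hydride lies nearer to carbon than to the metal but still bridges both, and the proton is on the move. A stop on the way, at an ion pair in which only the hydride has moved, is not ruled out by this method, and it would mean a second saddle point.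

Last come the energies, the part you asked about. OrbMol v2 imitates ωB97M-V/def2-TZVPD, and a small network taught at that level on like steps corrected its electronic energies. Zero-point energy is missing from the electronic energies, and a hydrogen moves in this step. Gas-phase electronic energy is meant, counted from the first minimum. Your answer is this: the step asks for a climb of 11.9 kcal/mol to the saddle point. The start is one located arrangement of the partners, in one conformer, which need not be the lowest. The second minimum sits 1.1 kcal/mol below the first.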